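How high is the barrier of the step below, and how far does that number differ from one level of theory to another?

The step, with labels on its reacting atoms, is `Fc1cccc([N:7]=[N+:1]=[N-:4])c1.C/[CH:6]=[CH:2]\CC#N>>C[C@@H:6]1[N:4]=[N:1][N:7](c2cccc(F)c2)[C@@H:2]1CC#N`. On the left, N7 is the azide nitrogen bonded to the aromatic ring, and that ring bears a fluorine meta to it. N1 is the central nitrogen, with a formal positive charge, and N4 is the terminal nitrogen, with a formal negative charge. In the alkene, C6 carries a methyl group and one hydrogen. C2 carries one hydrogen and a methylene group, which in turn bears the cyano group. On the right, C2, C6, N4, N1 and N7 make up a ring of five atoms. Two bonds form, N7-C2 and N4-C6. C2-C6 drops to a single bond, and N7-N1 drops to a single bond as well. The step drawn here, read from left to right, is a 1,3-dipolar cycloaddition of an azide to an alkene.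

At the saddle point, the reacting atoms form a ring of five atoms. That saddle point and the minima on both sides were optimised at B3LYP-D3(BJ)/def2-SVP in the gas phase, and every other level is a single point on those structures. What barrier belongs to the level of the geometry? What do the other levels give on the same structures, and how far does each stand from that barrier?

Here the level is B3LYP-D3(BJ)/def2-SVP in the gas phase, energies are told in electronic energy and a barrier is measured from the separated molecules, save where something else is named. For the saddle point, the calculation finds a barrier of 12.3 kcal/mol in electronic energy above the separated molecules at B3LYP-D3(BJ)/def2-SVP in the gas phase. The single points, taken one functional after another, open with a barrier of 21.4 kcal/mol in electronic energy above the separated molecules at B3LYP/6-31G(d)//B3LYP-D3(BJ)/def2-SVP in the gas phase. Next in line stands a barrier of 17.9 kcal/mol in electronic energy above the separated molecules at ωB97X-D/6-311+G(d,p)//B3LYP-D3(BJ)/def2-SVP in the gas phase. A change of basis set alone brings a barrier of 21.4 kcal/mol in electronic energy above the separated molecules at ωB97X-D/def2-TZVP//B3LYP-D3(BJ)/def2-SVP in the gas phase. The series closes with a barrier of 19.1 kcal/mol in electronic energy above the separated molecules at ωB97M-V/def2-TZVP//B3LYP-D3(BJ)/def2-SVP in the gas phase.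

What separates the two ends of the step? The level of the geometry yields a -29.0 kcal/mol reaction energy in electronic energy between the separate, relaxed molecules of the two sides at B3LYP-D3(BJ)/def2-SVP in the gas phase. The single points in the same order start with a -22.0 kcal/mol reaction energy in electronic energy between the separate, relaxed molecules of the two sides at B3LYP/6-31G(d)//B3LYP-D3(BJ)/def2-SVP in the gas phase. The next one comes to a -33.2 kcal/mol reaction energy in electronic energy between the separate, relaxed molecules of the two sides at ωB97X-D/6-311+G(d,p)//B3LYP-D3(BJ)/def2-SVP in the gas phase. Its companion with the other basis set comes to a -29.6 kcal/mol reaction energy in electronic energy between the separate, relaxed molecules of the two sides at ωB97X-D/def2-TZVP//B3LYP-D3(BJ)/def2-SVP in the gas phase. The series ends with a -32.2 kcal/mol reaction energy in electronic energy between the separate, relaxed molecules of the two sides at ωB97M-V/def2-TZVP//B3LYP-D3(BJ)/def2-SVP in the gas phase.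

How far does each barrier stand from the one at the level of the geometry? Taking the single points in the same order, in electronic energy in the gas phase, the change from B3LYP-D3(BJ)/def2-SVP to B3LYP/6-31G(d)//B3LYP-D3(BJ)/def2-SVP raises the barrier, counted from the separated molecules, by 9.1 kcal/mol. For the next single point, in electronic energy in the gas phase, the change from B3LYP-D3(BJ)/def2-SVP to ωB97X-D/6-311+G(d,p)//B3LYP-D3(BJ)/def2-SVP raises the barrier, counted from the separated molecules, by 5.6 kcal/mol. With the change of basis set, in electronic energy in the gas phase, the change from B3LYP-D3(BJ)/def2-SVP to ωB97X-D/def2-TZVP//B3LYP-D3(BJ)/def2-SVP raises the barrier, counted from the separated molecules, by 9.1 kcal/mol. Finally, in electronic energy in the gas phase, the change from B3LYP-D3(BJ)/def2-SVP to ωB97M-V/def2-TZVP//B3LYP-D3(BJ)/def2-SVP raises the barrier, counted from the separated molecules, by 6.8 kcal/mol.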